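`COc1ccccc1[C@H:3](C)[c:9]1[n:8][o:7][c:5](=O)[o:6]1`

Which of the bonds C3-N8, C3-C9, N8-O7 and C5-O6 have to be made, and which broken, in the step `COc1ccccc1[C@H:3](C)[c:9]1[n:8][o:7][c:5](=O)[o:6]1>>COc1ccccc1[C@H:3](C)[N:8]=[C:9]=[O:6].O=[C:5]=[O:7]`? The step drawn here, read from left to right, is a loss of carbon dioxide from a dioxazolone to an isocyanate (the Lossen type).

Start on the left. What is the reactant? You have `COc1ccccc1[C@H:3](C)[c:9]1[n:8][o:7][c:5](=O)[o:6]1`, whose five-membered ring is built from C9, N8, O7, C5 and O6. C9 is double-bonded to N8, N8 is singly bonded to O7, O7 to C5, C5 to O6, and O6 back to C9. C5 also carries a carbonyl oxygen outside the ring, an atom without a label. What hangs on C9? It bears C3, a stereocentre with a hydrogen, a methyl group and a benzene ring. That benzene ring has a methoxy group on the ring carbon next to the one bonded to C3.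

Now look at the right, where you find two molecules. One is the isocyanate `COc1ccccc1[C@H:3](C)[N:8]=[C:9]=[O:6]`, with C3 bonded to N8 and a chain of two double bonds running from N8 through C9 to O6. The other is carbon dioxide, `O=[C:5]=[O:7]`, made of C5, O7 and the carbonyl oxygen.

What is new on the product side? C3-N8 forms, as C3 passes from C9 to N8, and C3-C9 is lost. N8-O7 breaks, and C5-O6 breaks. The ring is gone: N8, C9 and O6 stand in the isocyanate, and C5 and O7 stand in carbon dioxide. C9-O6 rises to a double bond. O7-C5 rises to a double bond as well.

The geometries come from B3LYP-D3(BJ)/def2-SVP and stay the same at both levels; each reaction energy is taken between the separate, relaxed molecules of the two sides; the energies are electronic, in the gas phase. From M06-2X/def2-TZVP to ωB97M-V/def2-TZVP this step's reaction energy goes from -38.6 kcal/mol to -36.8 kcal/mol; the shift is +1.8 kcal/mol. Within the class, over 256 counted steps, shifts run from +1.4 kcal/mol to +1.9 kcal/mol in eight cases of ten, with a median of +1.6 kcal/mol; this step, one of those counted, lies inside that span. With a further step of this class in hand, its reaction energy at M06-2X/def2-TZVP plus 1.6 kcal/mol stands for the one at ωB97M-V/def2-TZVP, give or take 0.3 kcal/mol, as far as that span reaches from the median; the margin tells how well the one level can stand in for the other in this class, not how accurate either is. This step by the rule: -38.6 kcal/mol plus 1.6 kcal/mol comes to -37.0 kcal/mol, where ωB97M-V/def2-TZVP gives -36.8 kcal/mol, 0.2 kcal/mol away, inside the margin.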